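The first reaction considered in this case is `C[C@@H]1[C:5](=[O:2])[CH2:10][NH:7]1>>C[C@@H]1[C@H:5]([O-:2])[CH+:10][NH:7]1`, and the second reaction is `N[CH:6]([CH3:12])[CH:1](O)[CH:15]=[CH2:9]>>O/[CH:1]=[CH:15]\[CH3:9].N[CH:6]=[CH2:12]`. Do two barriers of this sort keep their order, and their distance from each other, on the way from electronic energy to free energy?

The first reaction starts from one small heterocycle. Its ring has four members, three carbons and one nitrogen. One ring carbon carries a methyl group and is a stereocentre as drawn; it takes no part in the bond changes. C5 is the carbonyl carbon, doubly bonded to O2. C10 is the methylene carbon that links C5 to N7, and H10 is one of its two hydrogens. N7 is a secondary amine nitrogen, and it closes the ring back to the methyl-bearing carbon. C10-H10 breaks and C5-H10 forms: the hydrogen passes from one ring carbon to its direct neighbour. C5-O2 drops to a single bond. In the product as drawn, `C[C@@H]1[C@H:5]([O-:2])[CH+:10][NH:7]1`, the ring is intact, O2 bears a formal negative charge, C10 bears a formal positive charge and keeps one hydrogen, and C5 has become a new stereocentre. N7 stands next to the cationic carbon, and the bond between them is drawn single on both sides of the arrow.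

The second reaction starts from an open chain of five carbons. C9 and C15 make up a terminal vinyl group. C1, attached to C15, carries a hydroxyl group. C6, attached to C1, carries a primary amino group and the methyl carbon C12, of which H12 is one hydrogen. C12-H12 breaks and C9-H12 forms, which takes the hydrogen from one end of the chain to the other. C1-C6 breaks, and the chain parts in two. C6-C12 rises to a double bond, C1-C15 rises to a double bond, and C15-C9 drops to a single bond. At the transition state the reacting atoms form a ring of six atoms. Of the two fragments, `O/[CH:1]=[CH:15]\[CH3:9]` holds three carbons, with the hydroxyl group on a carbon-carbon double bond and a new methyl group at C9. The other, `N[CH:6]=[CH2:12]`, holds two carbons, with the amino group on a carbon-carbon double bond. Both fragments are neutral as drawn.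

Read side by side, the drawings have several things in common. Each reaction begins from one molecule that holds one nitrogen and one oxygen. In each, a hydrogen leaves one carbon and arrives at another, and in each a double bond at the start is a single bond at the end. The drawings also part ways in several respects. One starting molecule is cyclic and a ketone, the other is acyclic and an allylic alcohol. One product carries separated formal charges, the other pair of products carries none. One reaction leaves the carbon skeleton whole, the other cleaves a carbon-carbon bond. In terms of molecule count and of the part played by hydrogen, the second reaction's one reactant molecule ends as two molecules, the first reaction's stays one; in both a hydrogen is among the atoms whose bonds form or break.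

The drawings give connectivity and formal charge, and they stop there. How high is each barrier, and what does each successive kind of energy do to it?

All barriers here stand at ωB97M-V/def2-TZVP on geometries from B3LYP-D3(BJ)/def2-SVP in the gas phase; each barrier is counted from the minimum at the reactant end of the path. Temperature 298.15 K; zero-point and thermal terms from the frequencies at B3LYP-D3(BJ)/def2-SVP.

The first reaction's barrier in kcal/mol: electronic energy 54.8; with zero-point energy 51.9; enthalpy 51.7; free energy (harmonic, 1 atm) 52.3; free energy (low modes after Grimme, 1 M) 52.2. The barrier of the second reaction, kind by kind, in kcal/mol: 57.3 (electronic energy), 52.7 (with zero-point energy), 52.6 (enthalpy), 52.8 (free energy, harmonic, 1 atm), 52.8 (free energy, low modes after Grimme, 1 M).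

What does the zero-point energy do to each of the two? In the calculation, adding zero-point energy moves the second reaction's barrier by -4.6 kcal/mol and the first reaction's by -2.9 kcal/mol: the second reaction's step is the lower by 1.7 kcal/mol. And the passage from enthalpy to free energy? Here from enthalpy to free energy (harmonic, 1 atm) the first reaction's barrier shifts by +0.6 kcal/mol and the second's by +0.2 kcal/mol: the two steps are about the same.

How do the two zero-point steps stand among other computed reactions of their own type? For the ring compound, the first reaction's zero-point step, -2.9 kcal/mol, lies between the first and the last tenth of the 5,363 computed reactions in which one molecule stays one: median -2.2 kcal/mol, first and last tenth -3.9 kcal/mol and -0.9 kcal/mol. For the open chain, -4.6 kcal/mol is the second reaction's zero-point step; the 1,588 computed reactions in which one molecule ends as more have a median of -4.2 kcal/mol, with the first tenth at -6.1 kcal/mol and the last at -2.3 kcal/mol: it lies between the two tenths.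

One change of convention remains along the sequence. A move of the standard state from 1 atm to 1 M changes neither free-energy barrier: one species goes in and one saddle point comes out in each reaction.

The opening question can now be taken up: in electronic energy the second reaction's barrier is the higher by 2.5 kcal/mol, in free energy (low modes after Grimme, 1 M) by 0.6 kcal/mol: the gap has shrunk by 1.9 kcal/mol. Among computed pairs of this type, the zero-point step is the lower for the reaction whose molecule ends as more, as in 73 of 100 pairs of this kind.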